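Two bonds have to be made and two broken in `Br[c:5]1nc[cH:4][n:9][n:2]1.Clc1ccccc1C[C:6]#[CH:8]>>Clc1ccccc1C[c:6]1[c:5](Br)nc[cH:4][cH:8]1.[N:9]#[N:2]`: C5-C6 and C4-C8 form, while C5-N2 and N9-C4 break. As drawn, from left to right, this step is a Diels-Alder reaction of a triazine or pyridazine with an alkyne in which dinitrogen leaves in the same kinetic step. From the saddle point the path followed at this level leads down to the aromatic ring and dinitrogen and passes the bicyclic adduct's geometry without stopping at a minimum. The first reactant is a bromotriazine, a six-membered aromatic ring of three nitrogen and three carbon atoms. C5 carries the bromine and stands between N2 and the ring nitrogen that has no label. N2 is bonded to N9, and N9 to C4, which carries a hydrogen atom and is joined to the one unlabelled ring carbon. The second reactant is a terminal alkyne: C8 carries a hydrogen atom, and C6 carries a methylene group that links it to a benzene ring with a chlorine atom on the carbon next to the point of attachment. C5-C6 joins the bromine-bearing ring carbon to the substituted alkyne carbon, and C4-C8 joins the two hydrogen-bearing carbons. N2 and N9 leave the ring as a molecule of dinitrogen, held by the N2-N9 bond. The new ring is a pyridine built from C5, C6, C8, C4, the unlabelled carbon and the unlabelled nitrogen. In it C5 bears the bromine beside the ring nitrogen, C6 bears the chlorobenzyl group, and C8 and C4 each bear a hydrogen atom. The geometries come from B3LYP-D3(BJ)/def2-SVP; the barriers, electronic energies in the gas phase, count from the separated molecules. This step's barrier is 19.6 kcal/mol at B3LYP-D3(BJ)/def2-SVP and 24.1 kcal/mol at ωB97M-V/def2-TZVP: it moves by +4.5 kcal/mol. Computed alike, 296 steps of its class show a median move of +4.1 kcal/mol; between +3.0 kcal/mol and +6.4 kcal/mol fall eight of ten moves: this step lies inside that span. Take the barrier at B3LYP-D3(BJ)/def2-SVP of a next step computed alike and add the median of its class; the barrier at ωB97M-V/def2-TZVP should lie within 2.3 kcal/mol of that: eight of ten or more of the counted steps lay inside. This step itself: 19.6 kcal/mol at B3LYP-D3(BJ)/def2-SVP against 24.1 kcal/mol at ωB97M-V/def2-TZVP, 4.5 kcal/mol apart; with the median added 23.7 kcal/mol, 0.4 kcal/mol apart: within the allowance. This step is one of the 296 steps counted.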